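I start with what is drawn. The diene `C/[CH:9]=[CH:8]/[CH:7]=[CH:6]/C` is a chain of six carbons with two double bonds, one between C9 and C8 and one between C7 and C6. A methyl group stands on C9. Another stands on C6. Both ends of the diene are substituted, then, and each end carries one hydrogen as well. The partner is `Clc1ccccc1[CH:4]=[O:3]`. C4 is the aldehyde carbon, double-bonded to O3 and bonded to a benzene ring. That ring has a chlorine on the carbon next to the one bonded to C4.

I write the reaction out: `C/[CH:9]=[CH:8]/[CH:7]=[CH:6]/C.Clc1ccccc1[CH:4]=[O:3]>>C[C@@H:9]1[CH:8]=[CH:7][C@H:6](C)[O:3][C@H:4]1c1ccccc1Cl`. Now I read the bonds. C9-C4 forms. C6-O3 forms. C8-C7 rises to a double bond. C9-C8 drops to a single bond. C7-C6 drops to a single bond. C4-O3 drops to a single bond. The product has a ring of six atoms: O3, C4, C9, C8, C7 and C6. One double bond stays in that ring, between C8 and C7. C4 keeps the chlorinated ring. C9 and C6 keep their methyl groups. All three of these carbons are stereocentres in the product.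

Now the fork. Both paths make the same two bonds, and at the transition state the reacting atoms form a ring of six atoms on each. What separates the paths is a name. The exo path gives `C[C@@H:9]1[CH:8]=[CH:7][C@H:6](C)[O:3][C@H:4]1c1ccccc1Cl`. The endo path gives `C[C@@H:9]1[CH:8]=[CH:7][C@H:6](C)[O:3][C@@H:4]1c1ccccc1Cl`. I compare the two drawings. They differ in the configuration at C4 alone.

What would one expect from the structures? The forecaster reasoned that the aryl group would decide the difference between the two approaches. The forecaster thought that an aryl group would offer no strong orbital bonding in the endo approach. It reasoned that some attraction between ring and diene would remain. The forecaster expected the ortho chlorine and the ring to press against the diene backbone and the methyl on C9. The forecaster pictured the aryl group pointing away from the diene in the exo approach, with open space for the chlorine. The forecaster judged that the cost of that pressing would outweigh the small gain from the attraction. The forecaster expected that the exo path would have the lower barrier, by a clear margin.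

Now the energies. Energies are given in electronic energy at ωB97M-V/def2-TZVP//B3LYP-D3(BJ)/def2-SVP in the gas phase and a barrier is counted from the separated molecules, unless something else is named. The blind forecast that the exo path would have the lower barrier does not hold: the barrier in electronic energy above the separated molecules at ωB97M-V/def2-TZVP//B3LYP-D3(BJ)/def2-SVP in the gas phase on the endo path, 21.7 kcal/mol, is lower than that on the exo path, 23.4 kcal/mol. On the size of the gap, the blind forecast of 1.5 kcal/mol for the gap by which the exo path would lie below the other, both barriers taken in electronic energy above the separated molecules at ωB97M-V/def2-TZVP//B3LYP-D3(BJ)/def2-SVP in the gas phase, came out 3.2 kcal/mol too large.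

Side by side, the barrier in electronic energy above the separated molecules at ωB97M-V/def2-TZVP//B3LYP-D3(BJ)/def2-SVP in the gas phase of the endo path lies 1.7 kcal/mol below that of the exo path. The endo path is favoured over the exo path, of the paths computed.

I go on to the far end of each path. The exo path has a reaction energy on the exo path of -25.3 kcal/mol in electronic energy between the separate, relaxed molecules of the two sides at ωB97M-V/def2-TZVP//B3LYP-D3(BJ)/def2-SVP in the gas phase. The endo path has a reaction energy on the endo path of -26.9 kcal/mol in electronic energy between the separate, relaxed molecules of the two sides at ωB97M-V/def2-TZVP//B3LYP-D3(BJ)/def2-SVP in the gas phase.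

Next, the transition states themselves. I need a measure of bond change, and the bond orders are of Wiberg's kind, in the IAO basis, at B3LYP-D3(BJ)/def2-SVP. The transition state is central in both paths. I check the two forming bonds on each path. C9-C4 and C6-O3 are about equally far along at the exo transition state. Then the other path: at the endo transition state, C9-C4 and C6-O3 are about equally far along. I set the two saddle points against each other. The two paths are about the same in the mean share of their change in bond order that the two forming bonds have made, the share of its change in bond order that C9-C4 has made, the share of its change in bond order that C6-O3 has made and the synchronicity, all at the transition state.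

One last look at the two barriers. The barrier in electronic energy above the separated molecules at B3LYP-D3(BJ)/def2-SVP in the gas phase on the endo path, 16.5 kcal/mol, is lower than that on the exo path, 18.1 kcal/mol.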